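I write down the step as drawn: `C[C:2](=[O:7])[CH:10]=[C:6]=[O:1].C1C[C:9](=[O:8])CCO1>>C[C:2]1=[CH:10][C:6](=[O:1])[O:8][C:9]2(CCOCC2)[O:7]1`. The forecaster pictured a chain of four atoms on seeing it, running from O7 through C2 and C10 to C6. It pictured the ring ketone as the two-atom part. As drawn, from left to right, this step is a [4+2] cycloaddition of an alpha-oxoketene with a carbonyl compound to a 1,3-dioxin-4-one. Partner A is `C[C:2](=[O:7])[CH:10]=[C:6]=[O:1]`, which bears O1, C2, C6, O7 and C10, and partner B is `[O:8]=[C:9]1CCOCC1`, which bears O8 and C9.

I read the drawing before I go on. O7 is the acetyl oxygen on C2. C10 carries one hydrogen and links C2 to C6. C6 is the ketene carbon and bears O1. Partner B is a six-membered ring with one ring oxygen and one ketone. O8 sits on C9 as the ketone oxygen. Two bonds form: O7-C9 and C6-O8. C2-C10 rises to a double bond. O7-C2 drops to a single bond. C10-C6 drops to a single bond. C9-O8 drops to a single bond. The product holds two six-membered rings that share one carbon.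

Now the forecaster's line, step by step. The forecaster reasoned that C6 was strongly electrophilic. It reasoned that O8 was the nucleophilic end of partner B. The C6-O8 contact should therefore be short at the saddle point. The forecaster judged O7-C9 a much weaker interaction. It thought that O7 had limited basicity and that C9 was only slightly electrophilic. That distance should stay long at the saddle point, with the bond forming largely beyond it. The forecaster reasoned that one bond far along and one barely begun would average out near the middle. It concluded that the transition state would be central. It reasoned from a neutral pair of partners and an unactivated ketone, and it guessed one figure for the barrier.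

Now I open the calculation. I look at the saddle point itself. The optimised structure has a single imaginary frequency of 152i cm-1. Two bonds move in that mode, and I want each one in turn. C6-O8 makes up 55% of the stretching of the two forming bonds in the imaginary mode. O7-C9 makes up 45% of the stretching of the two forming bonds in the imaginary mode.

I take C6-O8. The path ends with C6-O8 at 1.38 Å at the product end of the path. The saddle point shows C6-O8 at 1.89 Å at the transition state. The forecast of 1.85 Å for C6-O8 was 0.04 Å too short, which counts as a hit.

Then O7-C9. The path ends with O7-C9 at 1.44 Å at the product end of the path. The saddle point shows O7-C9 at 2.27 Å at the transition state. The forecast of 2.45 Å for O7-C9 was 0.18 Å too long.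

Lengths are one ruler. I want a second one. The charges are IAO charges and the bond orders are of Wiberg's kind, in the IAO basis, at B3LYP-D3(BJ)/def2-SVP. How far have the new bonds come? The saddle point carries a bond order of 0.35 for C6-O8 at the transition state and a bond order of 0.13 for O7-C9. I put those against the product. C6-O8 has covered 35% of the way to its product bond order at the transition state. O7-C9 has covered 14% of the way to its product bond order. The two forming bonds have made 25% of their change in bond order on average. The calculation adds a synchronicity of 0.58 at the transition state. On the position of the saddle point along the path, the blind forecast that the transition state would be central does not hold: the transition state is early.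

I go on to the old bonds. The chain from C2 to C6 has a bond order of 1.21 for C2-C10 at the transition state and a bond order of 1.43 for C10-C6. The carbon-oxygen bonds carry a bond order of 1.62 for O7-C2, a bond order of 1.98 for C6-O1 and a bond order of 1.62 for C9-O8.

Frontier orbitals next. I line up both pairs. The gap from the HOMO of partner B to the LUMO of partner A at B3LYP-D3(BJ)/def2-SVP, 5.2 eV, is smaller than the gap from the HOMO of partner A to the LUMO of partner B at B3LYP-D3(BJ)/def2-SVP, 6.4 eV.

Now I turn to energies. Energies are given in electronic energy at ωB97M-V/def2-TZVP//B3LYP-D3(BJ)/def2-SVP in the gas phase, unless something else is named, and a barrier is counted from the complex of the two partners. What does each partner pay to reach the saddle point? The electronic distortion energy of partner A at B3LYP-D3(BJ)/def2-SVP in the gas phase, 17.0 kcal/mol, is larger than that of partner B, 3.0 kcal/mol. Opposite that bill stands an electronic interaction energy of -24.5 kcal/mol between the two distorted partners at the transition state at B3LYP-D3(BJ)/def2-SVP in the gas phase.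

I note the far end of the path. The whole step comes with a reaction energy in electronic energy between the minima at the two ends of the path at ωB97M-V/def2-TZVP//B3LYP-D3(BJ)/def2-SVP in the gas phase that comes to -22.7 kcal/mol.

One question is left. How high is the climb from the complex? The climb comes out as a barrier in electronic energy above the complex of the two partners at ωB97M-V/def2-TZVP//B3LYP-D3(BJ)/def2-SVP in the gas phase that comes to 9.1 kcal/mol. The blind forecast of 16.0 kcal/mol for the barrier in electronic energy above the complex of the two partners at ωB97M-V/def2-TZVP//B3LYP-D3(BJ)/def2-SVP in the gas phase was 6.9 kcal/mol too high.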